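The forecaster could see the structures and the bonds that change; it could see no number of the calculation. The reaction it had before it is `c1(c2nc(C(=O)N3CCN([C@H]4C[C@H]5[C@H](C5)C4)C(=O)C3)[c:9](n2cc(C2CC2)c1)[Cl:6])C(F)(F)F.c1c[n-:4]nc1>>C(N1CCN([C@H]2C[C@H]3[C@@H](C2)C3)C(C1)=O)(=O)c1[c:9](-[n:4]2nccc2)n2cc(cc(C(F)(F)F)c2n1)C1CC1.[Cl-:6]`. What happens here is an attack by an anionic nucleophile at a halogen-bearing aromatic carbon. C9 carries Cl6, and N4 is the anionic nitrogen of the pyrazolide. C9-N4 forms and C9-Cl6 breaks.

What can these drawings alone tell? Three things have to be asked: how willing C9 is to be attacked, how strong the attacker is, and what the attack costs. The forecaster judged C9 a poor electrophile because of the neighbouring bridgehead nitrogen. It reasoned that the amide carbonyl, the trifluoromethyl group and the chlorine would offset this. The forecaster thought the pyrazolide a fairly weak nucleophile. It reasoned that the anion would be strongly bound to the substrate before attack, and that part of this binding would be given up at the transition state. The forecaster concluded that the barrier should stand above what the bare energetics of the step might suggest.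

And the two bonds? The forecaster pictured a single displacement with a roughly central transition state. It expected C9-N4 to be longer there than in the product, and it expected C9-Cl6 to be clearly stretched from a normal length.

How high, then, is the step? The neural network potential OrbMol v2 supplied both energies and geometries. Barriers count from the two partners' complex, as gas-phase electronic energy, where nothing else is named. The climb comes out as a barrier of 29.8 kcal/mol. The blind forecast of 20.0 kcal/mol for the barrier came out 9.8 kcal/mol too low. And the step as a whole? Next comes a reaction energy that comes to -24.6 kcal/mol between the minima at either end, where the products lie together as one complex. The barrier rests on one starting conformer.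

What does the transition state look like? GFN2-xTB yielded the Wiberg bond orders and the charges. Has charge moved between the partners? The pyrazolide has given up charge at the saddle point, and the substrate has taken up charge at the transition state.

How close has N4 come to C9? The optimised structures have C9-N4 at 1.40 Å in the path's last minimum and a C9-N4 distance of 1.87 Å in the transition structure. The forecast of 1.85 Å for C9-N4 proved 0.02 Å too short. What do the bond orders say of the two bonds? The saddle point has a C9-N4 bond order of 0.47 and a C9-Cl6 bond order of 0.92.

That leaves the distance to the chlorine. For this bond the calculation finds a C9-Cl6 length of 1.70 Å at the start of the path and a C9-Cl6 distance of 1.78 Å in the transition structure. The guess of 2.10 Å for C9-Cl6 came out 0.32 Å too long. The potential was built to copy ωB97M-V in def2-TZVPD. One shift fitted to DFT on similar steps lowered the energy of the saddle point by three tenths of a kcal/mol.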